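Let us start from the bonds that have to be made and broken, and put the whole step on the board: `CN(C)C(=O)[c:10]1[cH:5][cH:6][cH:11][c:7]([O:3][CH2:8][CH:9]=[CH2:1])[cH:13]1>>CN(C)C(=O)[C:10]1=[CH:13][C:7](=[O:3])[C@@H:11]([CH2:1][CH:9]=[CH2:8])[CH:6]=[CH:5]1`. C11-C1 is the bond to make and O3-C8 is the bond to break. In the reactant the three-carbon chain of C8, C9 and C1 hangs on O3 through C8, and in the product it hangs on the ring carbon C11 through C1, so the chain has turned end for end. We read the rest of the drawing around that. C7-O3 rises to a double bond, C8-C9 rises to a double bond, and C9-C1 drops to a single bond. In the ring, C11-C7 drops to a single bond, and C11 keeps its hydrogen. The dimethylamide group stands on C10 on both sides of the arrow, with C13 between C10 and C7. The step drawn here, read from left to right, is a Claisen-type [3,3]-sigmatropic rearrangement of an allyl vinyl or allyl aryl ether, sulfide or amine.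

We optimise the saddle point and the minima on both sides at B3LYP-D3(BJ)/def2-SVP in gas phase, and every other level we bring in is a single point on those same structures. At the saddle point, the six atoms of the ring in which the bonds form and break lie as a chair. How high does this saddle point stand above the reactant? How far does that number differ from one level to the next? And what is the energy between reactant and product? Here the level is B3LYP-D3(BJ)/def2-SVP in the gas phase, energies are told in electronic energy and a barrier is measured from the reactant at its lowest located minimum, save where something else is named.

We take the basis set on its own: from B3LYP-D3(BJ)/def2-SVP to B3LYP-D3(BJ)/6-31G(d)//B3LYP-D3(BJ)/def2-SVP the barrier, counted from the reactant at its lowest located minimum, falls by 1.6 kcal/mol; both barriers are in electronic energy in the gas phase. Next comes another functional on that same basis set: from B3LYP-D3(BJ)/def2-SVP to M06-2X/6-31G(d)//B3LYP-D3(BJ)/def2-SVP the barrier, counted from the reactant at its lowest located minimum, rises by 7.4 kcal/mol; both barriers are in electronic energy in the gas phase. Then we return to the original basis set with a third functional: from B3LYP-D3(BJ)/def2-SVP to PBE0-D3(BJ)/def2-SVP//B3LYP-D3(BJ)/def2-SVP the barrier, counted from the reactant at its lowest located minimum, rises by 3.0 kcal/mol; both barriers are in electronic energy in the gas phase.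

Let us write the barriers themselves side by side. Level after level on the same structures (the saddle point and the minima on both sides, from B3LYP-D3(BJ)/def2-SVP), the barrier in electronic energy above the reactant at its lowest located minimum in the gas phase reads 35.2 kcal/mol at B3LYP-D3(BJ)/def2-SVP, 36.2 kcal/mol at B3LYP/6-31G(d), 33.6 kcal/mol at B3LYP-D3(BJ)/6-31G(d), 42.6 kcal/mol at M06-2X/6-31G(d) and 38.2 kcal/mol at PBE0-D3(BJ)/def2-SVP.

Now the product, where C11-C1 has formed and O3-C8 has broken. For this pair of minima we write down an 11.0 kcal/mol reaction energy between the reactant and the product, each at its lowest located minimum, in electronic energy at B3LYP-D3(BJ)/def2-SVP in the gas phase. On the next line of the board stands an 11.9 kcal/mol reaction energy between the reactant and the product, each at its lowest located minimum, in electronic energy at B3LYP/6-31G(d)//B3LYP-D3(BJ)/def2-SVP in the gas phase. Under it we put a 10.3 kcal/mol reaction energy between the reactant and the product, each at its lowest located minimum, in electronic energy at B3LYP-D3(BJ)/6-31G(d)//B3LYP-D3(BJ)/def2-SVP in the gas phase. Then comes a 13.0 kcal/mol reaction energy between the reactant and the product, each at its lowest located minimum, in electronic energy at M06-2X/6-31G(d)//B3LYP-D3(BJ)/def2-SVP in the gas phase. The final line carries a 10.8 kcal/mol reaction energy between the reactant and the product, each at its lowest located minimum, in electronic energy at PBE0-D3(BJ)/def2-SVP//B3LYP-D3(BJ)/def2-SVP in the gas phase.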